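What is actually drawn is `C[N:8]([C:6]#N)[CH2:4][N:7](C)C>>C[N:8]=[CH2:4].C[N:7](C)[C:6]#N`. N8 carries a methyl group, the cyano group, whose carbon is C6, and the methylene C4. C4 links N8 to N7, and N7 carries two methyl groups. The methylene therefore stands between two nitrogens, and only one of them holds the cyano group. Two molecules stand on the right of the arrow: in one, C4 is doubly bonded to N8, and in the other the cyano group sits on N7.

Which bonds have to change to get from left to right? N7-C6 forms, N8-C6 breaks, C4-N7 breaks, and C4-N8 rises to a double bond. One bond forms and two break. The reacting atoms N7, C4, N8 and C6 make a ring of four atoms at the transition state. The drawing goes no further: it gives neither a sequence nor a cost.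

What could be argued from the structures alone? The forecaster reasoned that N7, a plain tertiary amine, would push its lone pair into C6. It expected C4-N7 to weaken as N7 bonded to C6. It also expected N8 to donate its lone pair into C4, and that donation should speed the loss of N7 from C4. In the forecaster's view, C4-N7 would therefore be the bond change in the lead. N8-C6 was thought to trail, because N8 would need to build up imine character and N7 would need to be well engaged with C6 before N8 let go. The forecaster pictured an opening stretch in which C4-N7 would break and N7 would approach C6, with the rupture of N8-C6 completing the transfer behind the saddle. That would make two stages through a single transition state. The saddle itself should lie roughly midway in geometry. A ring of four atoms should cost energy, but the push from the two nitrogens should help to pay for it. From this the forecaster inferred a figure for the barrier.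

Each of these claims can be tested, so what has to be known? Three things: where the saddle lies, what its height is, and how the path runs. Any number needs its terms agreed beforehand. Barriers are counted from the minimum at the reactant end of the path; unless something else is named they are given in electronic energy, in the gas phase, at B3LYP-D3(BJ)/def2-SVP. By bond order is meant the Wiberg bond order in the IAO basis, by charge the IAO charge.

The bonds to watch on the ring are N7-C6, N8-C6 and C4-N7. What do they look like partway up the climb? At 26% of the stretch of the path in which the bonds change the electronic energy at B3LYP-D3(BJ)/def2-SVP in the gas phase is 42.2 kcal/mol above the minimum at the reactant end of the path, with N7-C6 at 1.72 Å (bond order 0.45), N8-C6 at 1.43 Å (0.97), C4-N7 at 1.59 Å (0.93). The guess that C4-N7 would be in the lead does not hold at this point of the stretch: N7-C6 is well ahead of it.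

Where, on that same stretch, does the saddle come? The transition state lies at 55% of the stretch of the path in which the bonds change. The blind forecast that the transition state would be central holds: judged by how far the bond changes have come, the transition state is central.

And how high is it? The computed climb comes out as a barrier in electronic energy above the minimum at the reactant end of the path at B3LYP-D3(BJ)/def2-SVP in the gas phase that comes to 66.5 kcal/mol. Beside it stands a barrier in electronic energy above the minimum at the reactant end of the path at ωB97M-V/def2-TZVP//B3LYP-D3(BJ)/def2-SVP in the gas phase that comes to 71.2 kcal/mol. On the height: the blind forecast of 33.0 kcal/mol for the barrier in electronic energy above the minimum at the reactant end of the path at B3LYP-D3(BJ)/def2-SVP in the gas phase was 33.5 kcal/mol too low.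

A sceptic still has to ask about the sequence of the bond changes. Along the path N8-C6 lags behind N7-C6. The blind forecast that C4-N7 would change before N8-C6 along the path stays open: the calculation does not settle it. For the course of the whole path, the forecast that the path would run in two stages does not hold: the path runs in one stage.

What is left to inspect at the far edge of the stretch? The same three bonds, once more. At 100% of the stretch of the path in which the bonds change the electronic energy at B3LYP-D3(BJ)/def2-SVP in the gas phase is 36.4 kcal/mol above the minimum at the reactant end of the path, with N7-C6 at 1.35 Å (bond order 1.12), N8-C6 at 2.26 Å (0.08), C4-N7 at 2.58 Å (0.02).

At 100% of that stretch the path is not yet at its end: the energy there lies 23.0 kcal/mol above the minimum at the product end of the path. The calculation gives a reaction energy of 13.4 kcal/mol in electronic energy between the minima at the two ends of the path at B3LYP-D3(BJ)/def2-SVP in the gas phase.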